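Which groups sit on or next to the reacting atoms? You can read them off the reaction as drawn: `CC(=O)[N-:9][N+:6](C)=[CH2:4].FC(F)(F)[C:3]#[CH:5]>>CC(=O)[N:9]1[N:6](C)[CH2:4][CH:5]=[C:3]1C(F)(F)F`. As drawn, from left to right, this step is a 1,3-dipolar cycloaddition of an azomethine imine to an alkyne.

Take the left-hand molecule that holds the two nitrogens. N9 carries a formal negative charge and an acetyl group. Its neighbour N6 carries a formal positive charge and a methyl group, and it is double-bonded to C4, a methylene end. And the other molecule on the left? It is an alkyne with a triple bond between C5 and C3: C5 bears a hydrogen, and C3 bears a trifluoromethyl group. What stands on the right? You have one molecule, `CC(=O)[N:9]1[C:3](C(F)(F)F)=[CH:5][CH2:4][N:6]1C`, with a five-membered ring of two nitrogens and three carbons. Which bonds are new? C4-C5 forms, joining the methylene end to the alkyne carbon with the hydrogen, and N9-C3 forms, joining the nitrogen with the acetyl group to the carbon with the trifluoromethyl group. And what has gone? C4-N6 drops to a single bond. C5-C3, a triple bond on the left, is a double bond on the right. Both nitrogens are formally uncharged on the product side.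

Both levels are run on one set of geometries, from B3LYP-D3(BJ)/def2-SVP; a reaction energy is the difference between the separate, relaxed molecules of the two sides; electronic energies in the gas phase are used throughout. At B3LYP/def2-SVP this step's reaction energy is -59.2 kcal/mol; at B3LYP-D3(BJ)/def2-SVP it is -66.9 kcal/mol; that is a shift of -7.7 kcal/mol. For this class (137 counted steps), shifts run from -9.4 kcal/mol to -6.8 kcal/mol in eight cases of ten, with a median of -7.9 kcal/mol; this step is among those counted and lies inside that span. As to a further step of the class, the class's rule gives its reaction energy at B3LYP-D3(BJ)/def2-SVP as the one at B3LYP/def2-SVP less 7.9 kcal/mol, usually to within 1.5 kcal/mol, as far as that span reaches from the median; that margin is on the change of level alone. Applied to this step, the rule turns -59.2 kcal/mol into -67.1 kcal/mol (less 7.9 kcal/mol); at B3LYP-D3(BJ)/def2-SVP the calculation gives -66.9 kcal/mol, 0.2 kcal/mol away, inside the margin.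

How often such an estimate holds was counted on some computed cases of the class; for further cases it may hold less often.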